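`C=CC[N+:8](=[CH2:3])[O-:2].C=CC[CH:9]=[CH2:4]`

Which bonds have to be made and broken among C3, C4, C9, O2 and N8 in this reaction: `C=CC[N+:8](=[CH2:3])[O-:2].C=CC[CH:9]=[CH2:4]>>C=CC[N:8]1[CH2:3][CH2:4][C@H:9](CC=C)[O:2]1`? As drawn, from left to right, this step is a 1,3-dipolar cycloaddition of a nitrone to an alkene. Take the nitrone on the left. N8 carries the formal positive charge and an allyl group, O2 carries the formal negative charge, and C3 is a methylene end, double-bonded to N8. And the other molecule? It is a chain with two carbon-carbon double bonds, and the labels pick out C4-C9: C4 is a methylene end, and C9 bears one hydrogen and an allyl group. Two bonds form, C3-C4 and O2-C9. What gives way? C3-N8 drops to a single bond, and C4-C9 drops to a single bond. What is new in the product? A ring closes through N8, C3, C4, C9 and O2, the formal charges are gone, and C9 is a stereocentre bearing O2, C4, its allyl group and its hydrogen. B3LYP-D3(BJ)/def2-SVP, gas phase, for energies, geometries and harmonic frequencies alike; in this class two molecules meet at the saddle point, and both barriers count from the separated molecules. This step's numbers are for its endo transition state, which lies above the exo one. To the electronic barrier is added the change in zero-point energy, the energy that a molecule's vibrations keep even at absolute zero. For this step the calculation gives 7.1 kcal/mol in electronic energy and 8.7 kcal/mol with zero-point energy: its correction is +1.6 kcal/mol. 319 steps counted for the class: a median correction of +1.6 kcal/mol, four in five between +1.2 kcal/mol and +1.9 kcal/mol; this step's correction lies inside that range. On a further step of the class add 1.6 kcal/mol to the electronic barrier and keep a margin of 0.4 kcal/mol: that held in at least four of five counted steps. Here: 7.1 kcal/mol plus 1.6 kcal/mol makes 8.7 kcal/mol, against 8.7 kcal/mol computed: 0.0 kcal/mol apart, inside the margin.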